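Look first at what the forecaster could see: the structures, the bonds that change, the level and the medium, and it could see no number of the calculation. Here is the step as drawn: `C[CH:8]([CH3:1])[CH3:6].CC(C)[CH:2]=[O:9]>>C[CH:8]=[CH2:6].CC(C)[CH:2]([OH:9])[CH3:1]`. In it, partner A is `C[CH:8]([CH3:1])[CH3:6]`, which bears C1, H6, C6 and C8, and partner B is `CC(C)[CH:2]=[O:9]`, which bears C2 and O9.

Read the labels with me. C1 is a methyl carbon bonded to C8, and it ends up on C2. H6 is bonded to C6, and it ends up on O9. So C8-C1 and C6-H6 break, C2-C1 and O9-H6 form, C8-C6 rises to a double bond and C2-O9 drops to a single bond. Count the atoms involved: C1, C8, C6, H6, O9 and C2 make a ring of six at the transition state.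

What would you make of that with no computer at hand? The forecaster reasoned that the moving carbon was the decisive feature. The forecaster reasoned that a methyl group had no orbital that could bond to two partners at once the way a hydrogen could. It reasoned that both carbon-carbon contacts to C1 would be long and weak at the transition state. It expected that passage to cost far more energy than the accompanying hydrogen shift. It concluded with a figure for the barrier, a stretched C8-C1 and an already shortened O9-H6. It expected a central transition state, roughly midway between reactants and products.

Now the calculation. Along the path the bonds change in one stage, and the saddle point has a single imaginary frequency of 987i cm-1. What does the breaking carbon-carbon bond look like there? Compare C8-C1 measuring 1.53 Å at the reactant end of the path with C8-C1 measuring 2.38 Å at the transition state. For this stretch, the forecast of 2.15 Å for C8-C1 came out 0.23 Å too short. And O9-H6? The computed path has O9-H6 measuring 0.97 Å at the product end of the path and O9-H6 measuring 1.38 Å at the transition state. The forecast of 1.25 Å for O9-H6 came out 0.13 Å too short. What of the other two bonds on the list of those that form or break? The optimised structure shows C2-C1 measuring 2.16 Å and C6-H6 measuring 1.23 Å.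

Turn from lengths to bonding. Bond orders are Wiberg bond orders in the IAO basis and charges are IAO charges, at B3LYP-D3(BJ)/def2-SVP. The two bonds of the ring that keep their atoms joined show a C8-C6 bond order of 1.30 at the transition state and a C2-O9 bond order of 1.44. How far has each of the other four come? C8-C1 stands at 61% of its change in bond order, and C2-C1 stands at 46% of its change in bond order. On the hydrogen's side, C6-H6 stands at 39% of its change in bond order, and O9-H6 stands at 34% of its change in bond order. Over all four, the four forming and breaking bonds have made 45% of their change in bond order on average. Where does that leave the saddle point? The blind forecast that the transition state would be central holds: the saddle point is central.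

Now to energy. Barriers are counted from the separated molecules; unless something else is named they are given in electronic energy, in the gas phase, at M06-2X/def2-TZVP//B3LYP-D3(BJ)/def2-SVP. What does bending the partners into shape cost, and what does their contact return? The 96.9 kcal/mol of electronic energy to distort partner A, the 14.0 kcal/mol of electronic energy to distort partner B and the electronic interaction energy of -19.9 kcal/mol between them add up to the barrier of 91.0 kcal/mol in electronic energy above the separated molecules at B3LYP-D3(BJ)/def2-SVP in the gas phase. Between the two ends of the step lies a reaction energy of 10.7 kcal/mol in electronic energy between the separate, relaxed molecules of the two sides at M06-2X/def2-TZVP//B3LYP-D3(BJ)/def2-SVP in the gas phase. Finally, how high is the step? The calculation arrives at a barrier in electronic energy above the separated molecules at M06-2X/def2-TZVP//B3LYP-D3(BJ)/def2-SVP in the gas phase that comes to 98.7 kcal/mol. The blind forecast of 75.0 kcal/mol for the barrier in electronic energy above the separated molecules at M06-2X/def2-TZVP//B3LYP-D3(BJ)/def2-SVP in the gas phase came out 23.7 kcal/mol too low.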